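`[N-:1]=[N+:8]=[O:3].CC(=O)[C:4](C)=[CH2:5]>>CC(=O)[C@@:4]1(C)[O:3][N:8]=[N:1][CH2:5]1`

`[N-:1]=[N+:8]=[O:3].C[Si](C)(C)[C:4](C)=[CH2:5]>>C[Si](C)(C)[C@@:4]1(C)[O:3][N:8]=[N:1][CH2:5]1`

Read from left to right, both reactions drawn here are of one class: each is a 1,3-dipolar cycloaddition of nitrous oxide to an alkene.

The one change between the two structures stands on C4: the acetyl member carries an acetyl group there, joined through its carbonyl carbon, and the trimethylsilyl member carries a trimethylsilyl group, joined through silicon. Nitrous oxide is the same molecule in both members, with its central nitrogen N8 bonded to the terminal nitrogen N1 and to the oxygen O3; as drawn, N8 bears the formal positive charge and N1 the formal negative charge. The alkene of each member has C4 doubly bonded to C5, a methylene end, and C4 also bears a methyl group. Two bonds form, O3-C4 and N1-C5. C4-C5 drops to a single bond, and O3-N8 drops to a single bond. The changed group therefore sits directly on an atom that gains a bond, and one bond away from C5. Each product is a five-membered ring of C4, O3, N8, N1 and C5, with a double bond between the two nitrogens. In it, C4 is a ring carbon with four different substituents: O3, C5, the methyl group and the changed group.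

The zero of both barriers is the separated molecules; no lower barrier is named where the two lie within 1.0 kcal/mol; no structure is optimised anew in the solvent model: the geometries are the gas-phase ones; the barriers are given in electronic energy, all of them at B3LYP-D3(BJ)/def2-SVP.

The barriers in the gas phase are 22.7 kcal/mol for the acetyl member and 19.9 kcal/mol for the trimethylsilyl member; the trimethylsilyl member's is the lower by 2.8 kcal/mol.

The acetyl member comes to a barrier of 23.0 kcal/mol in a conductor-like polarizable continuum model of toluene, the trimethylsilyl member to one of 20.0 kcal/mol: the trimethylsilyl member has the lower barrier, by 3.0 kcal/mol.

The acetyl member's barrier moves by +0.3 kcal/mol from the gas phase to the conductor-like model of toluene, the trimethylsilyl member's by +0.1 kcal/mol; the trimethylsilyl member's barrier less the acetyl member's makes a gap of -2.8 kcal/mol before the change and of -3.0 kcal/mol after, a move of 0.2 kcal/mol.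

Taking the counted pairs of the class together, 214 pairs of 201 reactions, a gap moves by 0.2 kcal/mol in the median where a barrier moves by 0.2 kcal/mol (sizes alone), and by 0.5 kcal/mol or less in eight pairs of ten; of the 120 pairs whose gap is called in the gas phase, the order in the conductor-like model of toluene is the same in 114, the reverse in none and too close to call in 6; this pair is one of those counted.

If a further pair of this class is in question, take the gap in the gas phase as the estimate of the gap in the conductor-like model of toluene, usually to within 0.5 kcal/mol; the barriers themselves move no further in this class: 0.2 kcal/mol in the median against 0.2 kcal/mol; none of these numbers says how accurate the continuum model is.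

Here the gap moves by 0.2 kcal/mol, which is within the allowance of 0.5 kcal/mol; the pair's order holds: the trimethylsilyl member has the lower barrier in the gas phase and in the conductor-like model of toluene.

How often such an estimate holds was counted on some computed cases of the class; for further cases it may hold less often.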